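`[H]/N=[C:3](/[CH:9]=[C:4](\C)C(=C)C)[CH2:1][NH2:2]`

Ring first: at the saddle point the reacting atoms form a ring of six, running H2, N2, C1, C3, C9, C4 and back to H2. The step as drawn, for when I come back to this: `[H]/N=[C:3](/[CH:9]=[C:4](\C)C(=C)C)[CH2:1][NH2:2]>>[NH:2]=[CH2:1].C=C(C)[CH:4](C)[CH:9]=[C:3]=N`. The class of this step gathers steps that start from one molecule, drawn from two public data sets and recomputed at one level, in each of which, as here, a carbon-hydrogen bond forms, a carbon-carbon bond breaks, a hydrogen-nitrogen bond breaks, a carbon-carbon single bond becomes a double bond, a carbon-nitrogen single bond becomes a double bond and a carbon-carbon double bond becomes a single bond. The class takes in which changing bonds share an atom and leaves out all else in a structure; in size the members go up to 10 non-hydrogen atoms.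

Now the reactant, `[H]/N=[C:3](/[CH:9]=[C:4](\C)C(=C)C)[CH2:1][NH2:2]`. It is one open-chain molecule with no ring as drawn, and it has ten non-hydrogen atoms: eight carbons and two nitrogens. Start at C3, which carries an imine nitrogen with one hydrogen on it and has single bonds to C1 and C9. C1 is a methylene carbon, and its other non-hydrogen neighbour is N2. N2 is a primary amino nitrogen, and H2 is one of its two hydrogens. C9 bears one hydrogen and a double bond to C4. C4 carries a methyl group and an isopropenyl group, and it has no hydrogen of its own as drawn.

Six bonds change, and I keep them in two groups. At the nitrogen end, N2-H2 breaks and C1-N2 rises to a double bond. At the carbon end, C3-C9 rises to a double bond, C4-C9 drops to a single bond and C4-H2 forms. Between the two ends, C1-C3 breaks, and that gives two molecules.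

What is new in the products: C1 and N2 make up methanimine, `[CH2:1]=[NH:2]`, with N2 now bearing one hydrogen. The other eight non-hydrogen atoms make up `C=C(C)[CH:4](C)[CH:9]=[C:3]=N`, a ketenimine. In it C3 bears two double bonds, one to C9 and one to its nitrogen, and C4 now bears the former H2 and has four single bonds.

In this class one molecule passes through the saddle point; level, geometries and harmonic frequencies: B3LYP-D3(BJ)/def2-SVP; an ideal gas, 298.15 K, 1 atm; barriers count from the minimum at the reactant end of the path. Zero-point energy, thermal enthalpy and entropy all change on the way up; the first two changes, and minus the temperature times the third, make the electronic barrier a free energy of activation. In electronic energy the barrier is 58.5 kcal/mol, in free energy 53.4 kcal/mol: this step's correction comes to -5.1 kcal/mol. 44 of this class's steps give a median correction of -4.2 kcal/mol; their middle four fifths span -5.0 kcal/mol to -2.7 kcal/mol; the step told here lies under that range. The rule to carry over: electronic barrier less 4.2 kcal/mol gives the barrier in free energy, within 1.5 kcal/mol for at least four in five counted steps. Here: 54.3 kcal/mol with the median correction, 53.4 kcal/mol by the calculation: 0.9 kcal/mol apart, inside the margin; the margin is the longer of that range's two sides from the median, so a step beyond the end nearer the median can still lie inside it.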